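The bonds to make and break, by their atom labels, stand in the reaction as drawn: `C[CH2:8][CH:1]([N+](=O)[O-])[OH:3]>>C[CH3:8].O=[N+]([O-])[CH:1]=[O:3]`. The steps of its class are taken from two public data sets and computed anew: those in which the same pattern of bonds between the same elements forms, breaks and changes in order.

The starting molecule, `C[CH2:8][CH:1]([OH:3])[N+](=O)[O-]`, is a three-carbon chain with a hydroxyl group and a nitro group on the same end carbon, C1. C1 holds four groups: one hydrogen, the nitrogen of the nitro group, O3 of the hydroxyl group, and C8. C8 is a methylene carbon with two hydrogens, joined to C1 on one side and to a methyl group on the other. O3 is bonded to C1 and to H3. The nitro group has a formal plus charge on nitrogen and a formal minus charge on one of its oxygens, and the molecule as a whole is neutral.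

One molecule goes in and two come out, with nothing else drawn on either side. One bond forms: C8-H3. Two bonds break: H3-O3 and C8-C1. C1-O3 rises to a double bond. H3 passes from O3 to C8, and the carbon chain is cut between C8 and C1. At the saddle point the reacting atoms C8, H3, O3 and C1 form a ring of four atoms. The nitro group stays on C1 as drawn, and none of its own bonds changes.

One product, `C[CH3:8]`, is ethane: C8 now bears three hydrogens, the former H3 among them, beside its methyl group. The other, `[O:3]=[CH:1][N+](=O)[O-]`, is an aldehyde: C1 now bears a carbonyl oxygen, O3, with its hydrogen and the nitro group still in place.

Gas phase, electronic energies, barriers from the minimum at the reactant end of the path; the geometries come from B3LYP-D3(BJ)/def2-SVP. -0.6 kcal/mol: by so much this step's barrier moves from M06-2X/def2-TZVP, 95.7 kcal/mol, to ωB97M-V/def2-TZVP, 95.1 kcal/mol. For that change the class's median is -0.3 kcal/mol over 194 steps computed alike; eight of ten lie between -1.2 kcal/mol and 0.0 kcal/mol; this step lies inside that span. A small median move, -0.3 kcal/mol: what counts on a next step of this class computed alike is the allowance, 0.9 kcal/mol around the barrier at M06-2X/def2-TZVP with the median added: it held in eight of ten or more of these steps. For this step the sum is 95.4 kcal/mol and the barrier at ωB97M-V/def2-TZVP 95.1 kcal/mol: 0.3 kcal/mol apart, within the allowance; taken as it is, the barrier at M06-2X/def2-TZVP misses that at ωB97M-V/def2-TZVP by 0.6 kcal/mol; this step is itself among the 194 steps counted.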